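In `C[C:9]1=[CH:8][S:2][C@H:1]1C1CC1>>C/[C:9]([CH:8]=[S:2])=[CH:1]\C1CC1`, a cyclopropyl group and one hydrogen sit on C1, a methyl group sits on the neighbouring C9, and one hydrogen sits on C8.

The step drawn here, read from left to right, is a four-electron ring opening of a 2H-thiete.

What is the molecule on the left? It is built on a four-membered ring of three carbons and one sulfur. In that ring S2 is joined to C1 and C8, a double bond links C8 and C9, and C1 is a stereocentre.

What is the molecule on the right? It is a thioaldehyde: S2 is doubly bonded to C8, which carries its hydrogen, and C9 is doubly bonded to C1.

Which bonds change? S2-C1 breaks, and the four-membered ring is gone. S2-C8 rises to a double bond, C9-C1 rises to a double bond, and C8-C9 drops to a single bond. Every bonded pair of atoms on the right is already bonded on the left.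

The two levels differ in how the energy is computed, not in the structures: the geometries are those of B3LYP-D3(BJ)/def2-SVP; a reaction energy is the difference between the reactant and the product, each at its lowest located minimum; the energies are electronic, in the gas phase.

This step's reaction energy is -6.6 kcal/mol at M06-2X/def2-TZVP and -4.6 kcal/mol at ωB97M-V/def2-TZVP; the shift is +2.0 kcal/mol.

For this class (106 counted steps), shifts run from +0.6 kcal/mol to +2.1 kcal/mol in eight cases of ten, with a median of +1.4 kcal/mol; this step, one of those counted, lies inside that span.

As to a further step of the class, its reaction energy at M06-2X/def2-TZVP plus 1.4 kcal/mol stands for the one at ωB97M-V/def2-TZVP, give or take 0.8 kcal/mol, as far as that span reaches from the median; that margin is on the change of level alone; a margin of more than half the median (0.8 kcal/mol on 1.4 kcal/mol) leaves the sign of the shift settled in eight cases of ten and its size open between +0.6 kcal/mol and +2.1 kcal/mol: what carries over is which way, not how far.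

On this step: -6.6 kcal/mol plus 1.4 kcal/mol gives -5.2 kcal/mol, against -4.6 kcal/mol at ωB97M-V/def2-TZVP, a gap of 0.6 kcal/mol, inside the margin; if the 1.4 kcal/mol is left out, the gap comes to 2.0 kcal/mol.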